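`C[Si](C)(C)OC[CH2:2][C:5](=O)[N:4]=[N+:1]=[N-:7]>>C[Si](C)(C)OC[CH2:2][N:4]=[C:5]=O.[N:1]#[N:7]`

`CN(C)C(=O)C[CH2:2][C:5](=O)[N:4]=[N+:1]=[N-:7]>>CN(C)C(=O)C[CH2:2][N:4]=[C:5]=O.[N:1]#[N:7]`

Read from left to right, both reactions drawn here are of one class: each is a Curtius rearrangement.

The single change between the two structures is one group: the trimethylsiloxy member carries a trimethylsiloxy group where the dimethylcarbamoyl member carries a dimethylcarbamoyl group. Each molecule is an acyl azide, in which the carbonyl carbon C5 bears the methylene carbon C2 and the azide chain N4, N1, N7. C2 is bonded to one further methylene carbon, which has no label, and the varied group is attached to that carbon: through its oxygen in the trimethylsiloxy member and through its carbonyl carbon in the dimethylcarbamoyl member. The group thus sits on the neighbour of C2, and none of its own atoms gains or loses a bond. The bonds that change are the same for both members: C2-N4 forms, C2-C5 breaks and N4-N1 breaks. C5-N4 rises to a double bond, and N1-N7 rises to a triple bond. Each reaction gives two products: an isocyanate, in which C5 keeps its oxygen and N4 now carries C2, and dinitrogen, made up of N1 and N7. The varied group stays on the isocyanate.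

The barriers are told at B3LYP-D3(BJ)/def2-SVP, in the gas phase, all of them; at 1.0 kcal/mol or less a gap counts as too close to call; a barrier means, for both members, the height above the reactant at its lowest located minimum; both kinds of energy are asked on one set of geometries, optimised at B3LYP-D3(BJ)/def2-SVP, with the harmonic frequencies from there; to get the zero-point-corrected energy, the harmonic vibrations' zero-point energy is added to the electronic energy.

In electronic energy the calculation gives 35.2 kcal/mol for the trimethylsiloxy member and 38.7 kcal/mol for the dimethylcarbamoyl member; the trimethylsiloxy member's is the lower by 3.5 kcal/mol.

In the zero-point-corrected energy the barrier is 32.3 kcal/mol for the trimethylsiloxy member and 36.0 kcal/mol for the dimethylcarbamoyl member; the gap is 3.7 kcal/mol, and the lower barrier is the trimethylsiloxy member's.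

The barriers move by -2.9 kcal/mol for the trimethylsiloxy member and by -2.7 kcal/mol for the dimethylcarbamoyl member between electronic energy and the zero-point-corrected energy; taken as the dimethylcarbamoyl member's barrier less the trimethylsiloxy member's, the gap is +3.5 kcal/mol in electronic energy and +3.7 kcal/mol in the zero-point-corrected energy, a move of 0.2 kcal/mol.

With 297 pairs of 203 reactions of this class counted, a gap moves by 0.1 kcal/mol in the median where a barrier moves by 3.0 kcal/mol (sizes alone), and by 0.2 kcal/mol or less in eight pairs of ten; where the gap is called in electronic energy, in 146 pairs, the order holds in the zero-point-corrected energy in 141, turns in none and is too close to call in 5; this pair is among those counted.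

As for a further pair of this class, the gap in electronic energy stands for the gap in the zero-point-corrected energy, give or take 0.2 kcal/mol in eight cases of ten; against a gap's 0.1 kcal/mol, a barrier's own median move is 3.0 kcal/mol: twice as much or more; these numbers are on the change of the kind of energy alone, not on how true the harmonic treatment is.

Worked on this pair: a move of 0.2 kcal/mol, within the 0.2 kcal/mol that eight of ten keep; the order of the two holds, with the trimethylsiloxy member the lower in electronic energy as in the zero-point-corrected energy.

How often such an estimate holds was counted on some computed cases of the class; for further cases it may hold less often.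

The electronic barriers are better taken from ωB97M-V/def2-TZVP, which on the same geometries gives 26.9 kcal/mol for the trimethylsiloxy member and 30.2 kcal/mol for the dimethylcarbamoyl member.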